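On seeing `C=[C:9]([N:8]=[C:5](C)C)[O:4]C` and `C=[C:9]=[N:8][C:5](C)(C)[O:4]C`, the forecaster thought of a shift of the methoxy group along the chain of three atoms C9, N8 and C5. As drawn, O4 is bonded to C9 on the reactant side and to C5 on the product side. The bond C9-O4 breaks and the bond C5-O4 forms. C5 carries two methyl groups throughout, and C9 keeps its terminal methylene group.

How would the oxygen travel? The forecaster pictured O4 bridging both carbons at once. The four atoms O4, C9, N8 and C5 would then close a small ring at the saddle point.

How high should the climb be? The forecaster reasoned that a ring of this size would give poor orbital overlap, so it expected a barrier above that of a polar addition or of a pericyclic step through a wider ring. It thought that the lone pairs on O4 would let the oxygen reach for C5 while its old bond gave way. It reasoned that the two methyl groups on C5 would steady positive character building there, so the cost should stay under that of an unassisted alkyl shift. The forecaster judged that the two sides of the reaction would be close in energy, and its guess for the barrier should be seen against that balance.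

Where should O4 sit at the top? The forecaster expected it nearly midway between the two carbons. The new bond to C5 should be the slightly longer of the two, the forecaster argued, because C5 bears more substituents.

What would the saddle point look like? The forecaster assumed that making and breaking would each be about midway, and with balanced energetics it expected a central transition state.

Now the calculation, beginning with the shape of the path: the path runs in one stage. The reacting atoms form a ring of four atoms at the saddle point, and the optimised structure there has a single imaginary frequency of 392i cm-1.

The new bond is the next question. The optimised saddle point has a C5-O4 distance of 1.71 Å at the transition state, set against a C5-O4 distance of 1.41 Å at the product end of the path. On this length, the blind forecast of 2.00 Å for C5-O4 at the transition state is 0.29 Å longer than the calculated value.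

Then the old bond. It begins with a C9-O4 distance of 1.36 Å at the reactant end of the path, and at the top of the path the geometry shows a C9-O4 distance of 1.63 Å at the transition state. The forecast of 1.90 Å for C9-O4 is 0.27 Å longer than the calculated value.

How far have the bonds come? A word on the measures is needed here: the bond orders are of Wiberg's kind, in the IAO basis and the charges are IAO charges, at B3LYP-D3(BJ)/def2-SVP. By these measures the bridging oxygen keeps a bond order of 0.59 for C5-O4 at the transition state and a bond order of 0.64 for C9-O4. Along the backbone the calculation finds a bond order of 1.13 for C5-N8 and a bond order of 1.47 for C9-N8. Counted as progress, the two forming and breaking bonds have made 50% of their change in bond order on average. As for the place of the saddle point on the path, the blind forecast that the transition state would be central holds: the saddle point is central.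

What do the charges do? At C5 the analysis has C5 with a charge of 0.22 e at the reactant end of the path and C5 with a charge of 0.37 e at the transition state. For the oxygen it has O4 with a charge of -0.34 e at the reactant end of the path and O4 with a charge of -0.30 e at the transition state.

The energies remain, and their convention comes with them: unless something else is named, an energy here is an electronic energy at M06-2X/def2-TZVP on geometries from B3LYP-D3(BJ)/def2-SVP in the gas phase, and a barrier is counted from the minimum at the reactant end of the path. Between the two ends the computed path has a reaction energy of 8.7 kcal/mol in electronic energy between the minima at the two ends of the path at M06-2X/def2-TZVP//B3LYP-D3(BJ)/def2-SVP in the gas phase. At this level the step is more uphill than the forecaster expected when it judged the sides close in energy. The climb to the saddle point is a barrier in electronic energy above the minimum at the reactant end of the path at M06-2X/def2-TZVP//B3LYP-D3(BJ)/def2-SVP in the gas phase that comes to 58.0 kcal/mol. Against that number, the blind forecast of 38.0 kcal/mol for the barrier in electronic energy above the minimum at the reactant end of the path at M06-2X/def2-TZVP//B3LYP-D3(BJ)/def2-SVP in the gas phase lies 20.0 kcal/mol under the calculated value.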